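Bonds to make and break in `C(=O)(c1ccccc1)C[C@@H:1](c1ccc(OC)cc1)Sc1ccc(Cl)cc1.O=C1[N:2]([O:6])C(c2ccccc12)=O>>O(c1ccc(cc1)[C:1](CC(=O)c1ccccc1)Sc1ccc(Cl)cc1)C.C1(c2c(cccc2)C(=O)[N:2]1[OH:6])=O`: C1-H1 has to break and H1-O6 has to form. The reaction is a hydrogen atom transfer to the phthalimide N-oxyl radical.

Note to self: read the neighbours of each reacting atom off the drawing. C1 carries H1, a benzene ring with a methoxy group para to C1, a sulfur atom bearing a para-chlorophenyl ring, and a methylene group that links it to the benzoyl carbonyl. On the other partner, O6 sits on N2, and N2 is flanked by two carbonyl groups. The ring of the phthalimide oxyl that holds those carbonyls has five atoms and is fused to a benzene ring. In the product, C1 keeps the aryl ring, the sulfur and the methylene group and has an unpaired electron, while O6 holds the former H1.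

Open questions. How long are C1-H1 and H1-O6 at the saddle point? What does N2-O6 do, given that it is drawn single on both sides? How high is the barrier, and where does the step finish in energy?

Lengths around the moving hydrogen, then. The substrate has C1-H1 of length 1.09 Å at the reactant end of the path. The saddle point shows lengths of 1.31 Å for H1-O6 and 1.27 Å for C1-H1. The hydroxy group in the product has H1-O6 at 0.98 Å at the path's end.

Now N2-O6. The phthalimide oxyl has N2-O6 at 1.25 Å at the reactant end, the saddle point has N2-O6 of length 1.32 Å at the saddle point, and the hydroxy product has an N2-O6 separation of 1.36 Å at the product end of the path.

Now the energies: barriers count from the complex of the two partners, as gas-phase free energy (298 K and 1 atm, low modes treated after Grimme). Both energies and geometries were produced by OrbMol v2, a neural network potential. The potential stands in for ωB97M-V/def2-TZVPD. A small network taught on related steps at the potential's target DFT level corrected the electronic energies.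

How large is the barrier? The computation gives a barrier that comes to 12.6 kcal/mol. And where does the step finish? It comes out with a reaction energy of -4.4 kcal/mol between the path's two minima, with the products still together as one complex. The barrier counts from a single conformer and arrangement of the partners, and a lower one is not ruled out. A hydrogen bond that is not drawn joins the former H1 to a sulfur at the end. The correction enters the electronic energy only, and the thermal terms are the potential's own.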